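On seeing the two structures, the forecaster thought of a ring-forming addition of a four-carbon diene across one double bond of a quinone. The drawn structures say this much by themselves: partner A is `[CH2:2]=[CH:1][C:9](=[CH2:5])F`, which bears C1, C2, C5 and C9, and partner B is `O=C1C=CC(=O)[C:3](F)=[CH:8]1`, which bears C3 and C8. In `F[C:9]([CH:1]=[CH2:2])=[CH2:5]` a fluorine sits on C9, an inner carbon of the diene, and the two methylene ends are C2 and C5. In `O=C1C=CC(=O)[CH:8]=[C:3]1F` the reacting double bond runs between C3, which carries a fluorine, and C8, which carries a hydrogen. In the product `O=C1C=CC(=O)[C@@H:8]2[CH2:5][C:9](F)=[CH:1][CH2:2][C@:3]12F` C2-C3 forms and C5-C8 forms. C1-C9 rises to a double bond, and C1-C2, C5-C9 and C3-C8 drop to single bonds inside the new six-membered ring.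

The forecaster reasoned that two carbonyl groups beside the reacting double bond, and the fluorine on C3, should make partner B hungry for electrons. It thought that the fluorine on C9 would disturb partner A only slightly, so the climb should be an easy one. The forecaster argued that C3 is the more substituted end of the double bond and would become a quaternary carbon, so the bond to it should stay the longer of the two at the saddle point. The bond to the hydrogen-bearing C8 was expected to be the shorter one. The forecaster judged that C5, next to the fluorine on C9, should be the more nucleophilic end of the diene, which it thought would push the same way. Because it pictured a strongly activated partner B and a clear release of energy, the forecaster expected a saddle point on the reactant side, with both new bonds still long.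

Now to the computed path, endo, with the reacting atoms in a ring of six atoms at the saddle point. As for its course, the path runs in one stage. The geometry comes before any energy. At the fluorine-bearing end of partner B the optimised structure has a C2-C3 distance of 2.30 Å at the transition state. The forecast of 2.40 Å for C2-C3 was 0.10 Å too long, which counts as a hit. At the other end it shows a C5-C8 distance of 2.14 Å. On this second contact, the forecast of 2.10 Å for C5-C8 was 0.04 Å too short, which counts as a hit.

How much bonding do these distances carry? A word on definitions: the charges are IAO charges and the bond orders are of Wiberg's kind, in the IAO basis, at B3LYP-D3(BJ)/def2-SVP. By that count, C2-C3 has made 30% of its change in bond order at the transition state, and C5-C8 has made 40% of its change in bond order. Averaged over the pair, the two forming bonds have made 35% of their change in bond order on average. Regarding where the saddle point lies along the way: the blind forecast that the transition state would be early holds: the transition state is early.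

What remains is the height of the climb. For the convention, energies are given in electronic energy at ωB97M-V/def2-TZVP//B3LYP-D3(BJ)/def2-SVP in the gas phase, unless something else is named, and a barrier is counted from the separated molecules. The calculation gives a barrier of 17.3 kcal/mol in electronic energy above the separated molecules at ωB97M-V/def2-TZVP//B3LYP-D3(BJ)/def2-SVP in the gas phase. Set against that figure, the blind forecast of 14.0 kcal/mol for the barrier in electronic energy above the separated molecules at ωB97M-V/def2-TZVP//B3LYP-D3(BJ)/def2-SVP in the gas phase was 3.3 kcal/mol too low.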